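`[H]/[N:3]=[C:9](\N)C(N)[CH:8]([CH:5]=C)[NH2:1]`

The ring of atoms in which the bonds change runs through C8, C5, C9, N3, H1 and N1 at the saddle point, six atoms in all, in this step: `[H]/[N:3]=[C:9](\N)C(N)[CH:8]([CH:5]=C)[NH2:1]>>[H]/[N:1]=[CH:8]/C(N)[C:9](N)([NH2:3])[CH:5]=C`. A carbon-carbon bond forms, a hydrogen-nitrogen bond forms, a carbon-carbon bond breaks, a hydrogen-nitrogen bond breaks, a carbon-nitrogen single bond becomes a double bond and a carbon-nitrogen double bond becomes a single bond: this step and the other members of its class, steps that start from one molecule, taken from two public data sets and computed anew, share this pattern of bonds. Of a structure only the changing bonds, and which of them have an atom in common, decide on membership; 10 non-hydrogen atoms is the largest member's size. The reactant is an open chain. C9 bears a double bond to N3, an amino group and a bond to a carbon that carries an amino group of its own and one hydrogen. That carbon links C9 to C8, which bears one hydrogen, the amino nitrogen N1 and the vinyl group, attached through C5. N3 carries one hydrogen besides the double bond, and N1 carries two, one of them H1. In the step, C8-C5 breaks and C9-C5 forms, and the vinyl group then stands on C9. N1-H1 breaks and N3-H1 forms. C8-N1 rises to a double bond, and C9-N3 drops to a single bond. In the product, C9 bears four single bonds: to the vinyl group, to the linking carbon and to two amino groups, N3 being one of them. C8 bears one hydrogen and the double bond to N1, which keeps one hydrogen. Measured from the minimum at the reactant end of the path, the two barriers share one level, B3LYP-D3(BJ)/def2-SVP in the gas phase, which also gave geometries and harmonic frequencies; in this class one molecule passes through the saddle point. Zero-point energy is what a molecule's vibrations keep at absolute zero; a barrier takes in its change from starting point to saddle point. -3.0 kcal/mol: that is the correction of this step, whose barrier is 64.2 kcal/mol in electronic energy and 61.2 kcal/mol with zero-point energy. Four in five of 39 counted steps of the class show a correction from -4.8 kcal/mol to -2.6 kcal/mol, median -3.5 kcal/mol; this step's correction lies inside that range. Taking 3.5 kcal/mol off the electronic barrier of each of these steps gave the one with zero-point energy to within 1.3 kcal/mol in at least four cases in five: the margin to keep. What the median correction gives here, 60.7 kcal/mol, misses the computed 61.2 kcal/mol by 0.5 kcal/mol: inside the margin.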